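Note to self: read the drawing before touching any energy. As drawn in `C1CC1[N+:4](=[CH2:2])[O-:8].FC(F)[C:9]1=[CH:5]CCC1>>FC(F)[C@:9]12CCC[C@H:5]1[O:8][N:4](C1CC1)[CH2:2]2`, C2 is a bare methylene end of the dipole, N4 carries the cyclopropyl group and a formal positive charge, and O8 carries the formal negative charge. On the other partner, C9 bears the difluoromethyl group and two ring bonds, while C5 holds one hydrogen and sits next to it in the same five-membered carbon ring.

The step drawn here, read from left to right, is a 1,3-dipolar cycloaddition of a nitrone to an alkene. The group on the reacting carbon of the ring sits under the dipole's middle atom, and the ring that holds the reacting double bond points away from that atom.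

Two bonds form: C2-C9 and O8-C5. C2-N4 and C9-C5 each drop to a single bond.

From the structures alone, the forecaster reasoned that the unsubstituted C2 would leave the dipole reactive. The forecaster thought the difluoromethyl group should pull the alkene orbitals down and lower the barrier slightly. Against that, the forecaster argued that C2 would have to push the difluoromethyl group aside as C9 became a quaternary center. The cyclopentene ring was thought to add torsional resistance. The forecaster concluded that the barrier should lie somewhat above that of a bare nitrone with a simple alkene. For the overall energy, the forecaster reasoned that trading a carbon-carbon pi bond and the nitrone pi system for two new single bonds would release a great deal. It expected the fused bicyclic framework and the quaternary carbon to temper that gain.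

Before any energy, the convention: unless something else is named, barriers are counted from the separated molecules and given in electronic energy, in the gas phase, at ωB97M-V/def2-TZVP//B3LYP-D3(BJ)/def2-SVP. The calculation finds a barrier that comes to 9.6 kcal/mol above the separated molecules, in electronic energy at ωB97M-V/def2-TZVP//B3LYP-D3(BJ)/def2-SVP in the gas phase. The blind forecast of 18.0 kcal/mol for the barrier in electronic energy above the separated molecules at ωB97M-V/def2-TZVP//B3LYP-D3(BJ)/def2-SVP in the gas phase was 8.4 kcal/mol too high.

Now the other kinds of energy, one at a time. With zero-point energy in the count, the saddle point stands at a barrier that comes to 11.0 kcal/mol above the separated molecules, in electronic energy with zero-point energy at ωB97M-V/def2-TZVP//B3LYP-D3(BJ)/def2-SVP in the gas phase.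

The next term is the heat taken up at constant pressure on the way from the reactants to the transition state, with vibrations and thermal motion counted in.

Enthalpy gives a barrier that comes to 10.4 kcal/mol above the separated molecules, in enthalpy at ωB97M-V/def2-TZVP//B3LYP-D3(BJ)/def2-SVP in the gas phase. Harmonic free energy gives a barrier that comes to 24.6 kcal/mol above the separated molecules, in free energy (harmonic, 1 atm) at ωB97M-V/def2-TZVP//B3LYP-D3(BJ)/def2-SVP in the gas phase. Grimme's treatment of the low modes gives a barrier that comes to 25.1 kcal/mol above the separated molecules, in free energy (low modes after Grimme, 1 atm) at ωB97M-V/def2-TZVP//B3LYP-D3(BJ)/def2-SVP in the gas phase. Moving to the other standard state, the harmonic treatment has a barrier that comes to 22.7 kcal/mol above the separated molecules, in free energy (harmonic, 1 M) at ωB97M-V/def2-TZVP//B3LYP-D3(BJ)/def2-SVP in the gas phase. The low-mode treatment there has a barrier that comes to 23.2 kcal/mol above the separated molecules, in free energy (low modes after Grimme, 1 M) at ωB97M-V/def2-TZVP//B3LYP-D3(BJ)/def2-SVP in the gas phase.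

So far the zero has been the separated molecules. The complex of the two partners is the other starting point. From it, the calculation has a barrier that comes to 16.5 kcal/mol above the complex of the two partners, in electronic energy at ωB97M-V/def2-TZVP//B3LYP-D3(BJ)/def2-SVP in the gas phase. The low-mode free energy from that same zero is a barrier that comes to 18.8 kcal/mol above the complex of the two partners, in free energy (low modes after Grimme, 1 atm) at ωB97M-V/def2-TZVP//B3LYP-D3(BJ)/def2-SVP in the gas phase.

How far apart do the two zeros lie? Counted from the complex of the two partners the barrier in electronic energy at B3LYP-D3(BJ)/def2-SVP in the gas phase is 9.9 kcal/mol higher than counted from the separated molecules. One caution: in a basis of this size each partner borrows the other's basis functions once the two are close, which lowers the complex and the transition state by a few kcal/mol against the separated molecules (basis-set superposition).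

Now where the step leads. The path ends with a -28.4 kcal/mol reaction energy between the minima at the two ends of the path, in electronic energy at ωB97M-V/def2-TZVP//B3LYP-D3(BJ)/def2-SVP in the gas phase. The geometry level shows a -22.2 kcal/mol reaction energy between the minima at the two ends of the path, in electronic energy at B3LYP-D3(BJ)/def2-SVP in the gas phase. The separate molecules show a -39.1 kcal/mol reaction energy between the separate, relaxed molecules of the two sides, in electronic energy at ωB97M-V/def2-TZVP//B3LYP-D3(BJ)/def2-SVP in the gas phase. The blind forecast of -30.0 kcal/mol for the reaction energy in electronic energy between the separate, relaxed molecules of the two sides at ωB97M-V/def2-TZVP//B3LYP-D3(BJ)/def2-SVP in the gas phase was 9.1 kcal/mol too high.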